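`C/[N+:5]([CH2-:7])=[CH:1]\C.CCC[C:4]#[C:2]C`

What does exchanging the propyl group on C4 for a 2-furyl group do to the barrier of this ring closure, and what differs at the transition state?

Both reactions start from the same ylide, `[CH2-:7]/[N+:5](C)=[CH:1]/C`, whose ends C1 and C7 are joined through N5. C1 bears a methyl group, C7 is a bare methylene end and N5 carries a methyl group. The propyl member is drawn as `C/[N+:5]([CH2-:7])=[CH:1]\C.CCC[C:4]#[C:2]C>>CCC[C:4]1=[C:2](C)[CH2:7][N:5](C)[C@H:1]1C`, and the 2-furyl member as `C/[N+:5]([CH2-:7])=[CH:1]\C.C[C:2]#[C:4]c1ccco1>>C[N:5]1[CH2:7][C:2](C)=[C:4](c2ccco2)[C@H:1]1C`. On the alkyne, C2 bears a methyl group in both members, while C4 bears the group that varies. In the drawn products C1-C4 and C7-C2 are new bonds, so two bonds form and a five-membered ring closes with N5 in it. The change therefore sits directly on an atom that takes up a new bond, and C2 stands next to it across the triple bond.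

From these structures the forecaster reasoned that the filled orbital of the ylide would meet the empty orbital of the alkyne. A propyl chain would add no conjugation to the triple bond. The forecaster expected the furan ring to lower that empty orbital through conjugation with the triple bond. The forecaster concluded that the 2-furyl member should have the lower barrier, and it guessed how wide the gap would be.

Unless the sentence names something else, read every energy as electronic energy at ωB97M-V/def2-TZVP on geometries from B3LYP-D3(BJ)/def2-SVP in the gas phase and every barrier as measured from the separated molecules. The ordering of the two members: the blind forecast that the 2-furyl member would have the lower barrier holds: the barrier in electronic energy above the separated molecules at ωB97M-V/def2-TZVP//B3LYP-D3(BJ)/def2-SVP in the gas phase for the 2-furyl member, -2.8 kcal/mol, is lower than that for the propyl member, 1.3 kcal/mol. The blind forecast of 3.5 kcal/mol for the gap by which the 2-furyl member would lie below the other, both barriers taken in electronic energy above the separated molecules at ωB97M-V/def2-TZVP//B3LYP-D3(BJ)/def2-SVP in the gas phase, came out 0.6 kcal/mol too small, which counts as a hit. In the calculation, the barrier in electronic energy above the separated molecules at ωB97M-V/def2-TZVP//B3LYP-D3(BJ)/def2-SVP in the gas phase of the propyl member lies 4.1 kcal/mol above that of the 2-furyl member. A second pair of barriers stands beside it: the barrier in electronic energy above the separated molecules at B3LYP-D3(BJ)/def2-SVP in the gas phase for the propyl member, -0.8 kcal/mol, is higher than that for the 2-furyl member, -5.6 kcal/mol.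

Now the two transition states. The charges are IAO charges and the bond orders are of Wiberg's kind, in the IAO basis, at B3LYP-D3(BJ)/def2-SVP. In both members the reacting atoms form a ring of five atoms there, and the transition state is early in both members. The group stands on C4. The bond to ask about is C1-C4, with C7-C2 as its partner. For these two bonds, at the transition state of the propyl member, C7-C2 and C1-C4 are about equally far along. How evenly do the bonds change across the pair? The synchronicity at the transition state of the 2-furyl member, 0.75, is smaller than that at the transition state of the propyl member, 0.96. The two members are about the same in the mean share of their change in bond order that the two forming bonds have made, the charge on C7 and the charge on C4, all at the transition state. As for where the step ends, the reaction energy in electronic energy between the separate, relaxed molecules of the two sides at ωB97M-V/def2-TZVP//B3LYP-D3(BJ)/def2-SVP in the gas phase for the propyl member, -89.7 kcal/mol, is higher than that for the 2-furyl member, -91.6 kcal/mol.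

The charges on the remaining reacting atoms come next. The ylide end C1 carries -0.14 e on C1 at the transition state of the propyl member, against -0.12 e on C1 at the transition state of the 2-furyl member. At the other alkyne carbon, the charge on C2 at the transition state of the 2-furyl member, -0.03 e, is more positive than that at the transition state of the propyl member, -0.08 e.

Does the charge on C2 at the transition state go along with the barrier in this pair?

In this pair the lower barrier in electronic energy above the separated molecules at ωB97M-V/def2-TZVP//B3LYP-D3(BJ)/def2-SVP in the gas phase goes with the less negative charge on C2 at the transition state.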